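`[CH2:8]=[O+:1][O-:3].C[C:6](C)=[CH:7]C=O`

The single change between the two reactions is the group on C7: a formyl group in `[CH2:8]=[O+:1][O-:3].C[C:6](C)=[CH:7]C=O>>C[C:6]1(C)[CH2:8][O:1][O:3][C@@H:7]1C=O` and an acetoxy group in `[CH2:8]=[O+:1][O-:3].CC(=O)O[CH:7]=[C:6](C)C>>CC(=O)O[C@H:7]1[O:3][O:1][CH2:8][C:6]1(C)C`. The formyl group is joined to C7 through its carbon atom, the acetoxy group through an oxygen atom. Everything else is shared, including the molecule `[CH2:8]=[O+:1][O-:3]` and the two methyl groups on C6. Two bonds form in each reaction: C8-C6 joins the methylene end of that molecule to C6, and O3-C7 joins its terminal oxygen to C7. In the drawn products, C8-O1 and C6-C7 drop to single bonds. Each product holds a five-membered ring with two neighbouring oxygen atoms. The varied group stands on C7, an atom that gains a bond, and next to C6, the atom that gains the other new bond.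

What does the exchange of groups do to the barrier? What happens at the bond on C7, and what at the bond one atom away? Where does each reaction end?

Energies enter here: energies are given in electronic energy at ωB97M-V/def2-TZVP//B3LYP-D3(BJ)/def2-SVP in the gas phase, unless something else is named, and a barrier is counted from the separated molecules. The formyl member has a barrier of -2.5 kcal/mol in electronic energy above the separated molecules at ωB97M-V/def2-TZVP//B3LYP-D3(BJ)/def2-SVP in the gas phase for the formyl member. The acetoxy member has a barrier of -3.5 kcal/mol in electronic energy above the separated molecules at ωB97M-V/def2-TZVP//B3LYP-D3(BJ)/def2-SVP in the gas phase for the acetoxy member. Side by side, the barrier in electronic energy above the separated molecules at ωB97M-V/def2-TZVP//B3LYP-D3(BJ)/def2-SVP in the gas phase of the acetoxy member lies 1.1 kcal/mol below that of the formyl member.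

Now the transition states. That of the formyl member is exo and s-cis, that of the acetoxy member exo. The changed group stands on C7. The bond to ask about next is O3-C7. What separates its two atoms at the saddle point? In the optimised structures, O3-C7 at the transition state of the formyl member, 2.43 Å, is shorter than that bond at the transition state of the acetoxy member, 2.50 Å. How far has this bond come? The bond orders are of Wiberg's kind, in the IAO basis, at B3LYP-D3(BJ)/def2-SVP. On that count, the share of its change in bond order that O3-C7 has made at the transition state of the formyl member, 17%, and that at the transition state of the acetoxy member, 13%, are about the same.

Then comes C8-C6, the forming bond at the atom next to C7. For this bond, C8-C6 at the transition state of the formyl member, 2.27 Å, is shorter than that bond at the transition state of the acetoxy member, 2.39 Å. As for its progress, the share of its change in bond order that C8-C6 has made at the transition state of the acetoxy member, 20%, is smaller than that at the transition state of the formyl member, 26%. On the position of the saddle point along the path, the transition state is early in both members.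

Where does the path end, once the ring is closed? The reaction energy in electronic energy between the separate, relaxed molecules of the two sides at ωB97M-V/def2-TZVP//B3LYP-D3(BJ)/def2-SVP in the gas phase for the formyl member, -66.3 kcal/mol, is higher than that for the acetoxy member, -74.0 kcal/mol. The geometries carry barriers of their own: the barrier in electronic energy above the separated molecules at B3LYP-D3(BJ)/def2-SVP in the gas phase for the formyl member, -6.1 kcal/mol, and that for the acetoxy member, -6.6 kcal/mol, are about the same.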